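Ammonia borane carries hydrogens on both of its heavy atoms, and the imine partner carries a methylsulfonyl group on its nitrogen and a methyl group on its carbon. The step as drawn is `[BH3-:4][NH3+:2].CS(=O)(=O)/[N:6]=[CH:7]/C>>[BH2:4][NH2:2].CS(=O)(=O)[NH:6][CH2:7]C`. On the left, boron B4 holds three hydrogens, among them H4, and nitrogen N2 holds three hydrogens, among them H2. B4 and N2 are joined by a single bond and bear a negative and a positive formal charge. In the second partner, C7 holds the methyl group and one hydrogen and is joined by a double bond to N6. N6 holds the sulfonyl group and has no hydrogen of its own. The two hydrogens that travel stand on neighbouring atoms, and the two atoms that receive them are neighbours as well. H2 passes from N2 to N6, nitrogen to nitrogen, and H4 passes from B4 to C7, boron to carbon. Reading across the arrow, H2-N2 and B4-H4 break, while H2-N6 and H4-C7 form, and C7-N6 drops to a single bond. Two bonds form and two break in the same step, and ammonia borane is the source of both hydrogens. On the right, C7 and its methyl group make up an ethyl group on N6, so the imine has become a sulfonamide. The boron partner keeps two hydrogens on B4 and two on N2, and its formal charges are gone. B4-N2 is drawn as a single bond on both sides of the arrow.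

No structure was relaxed in a solvent: each number there rests on single points at the gas-phase geometries and is set against the gas phase; energies are electronic, at B3LYP-D3(BJ)/def2-SVP, the barrier counted from the complex of the two partners; 0.5 kcal/mol or less counts as about the same. The calculation gives this hydrogen transfer a barrier of 8.6 kcal/mol in the gas phase. In the conductor-like model acetonitrile raises the barrier by 3.3 kcal/mol and toluene raises it by 1.8 kcal/mol. In SMD acetonitrile raises the barrier by 4.8 kcal/mol and toluene raises it by 2.3 kcal/mol. Between the conductor-like model and SMD the barrier differs most for acetonitrile: by 1.5 kcal/mol, SMD's being the higher. Charges are IAO charges. As drawn, the named atoms are boron B4, nitrogen N2 and their hydrogens H4 and H2 in ammonia borane, and nitrogen N6 and carbon C7 of the imine; at them H2-N2 and B4-H4 break, H2-N6 and H4-C7 form, and C7-N6 drops to a single bond. At the transition state the named atoms bear about as much charge, signs aside, as at the reactant end of the path. Take 100 steps computed alike whose named atoms bear about as much charge, signs aside, at the transition state: acetonitrile in the conductor-like model lowers the barrier in 55 of them, leaves it about the same in 33 and raises it in 12; this step is among the 12 with the higher barrier; in SMD acetonitrile raises this step's barrier.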